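The question is which bonds change in the step `CCO[C:1]1=[C:4](Cl)[C:6](=[O:5])[C:9](=[O:3])[O:8]1>>CCO[C:1]([C:4](Cl)=[C:6]=[O:5])=[O:8].[C-:9]#[O+:3]` and how high its barrier is. The ethoxy group sits on C1, and the chlorine sits on C4, the neighbouring ring carbon. The reactant `CCO[C:1]1=[C:4](Cl)[C:6](=[O:5])[C:9](=[O:3])[O:8]1` is a five-membered ring of four carbons and one oxygen, O8. C1 and C4 share the ring double bond. C6, next to C4, carries the carbonyl oxygen O5, and C9, next to C6, carries the carbonyl oxygen O3. C9 is also bonded to O8, and O8 is bonded to C1, so the ring closes there. C9 is thus the carbonyl carbon of a cyclic ester, flanked by O8 and the ketone carbon C6, while C1 bears two oxygens, the ethoxy oxygen and O8.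

The products as drawn are `CCO[C:1](=[O:8])[C:4](Cl)=[C:6]=[O:5]` and `[C-:9]#[O+:3]`, and the second of these is carbon monoxide, made of C9 and O3. O8-C9 breaks. C9-C6 breaks. The ring opens with the loss of these two bonds, and C9 departs with O3, as C9-O3 becomes the triple bond of carbon monoxide. O8 stays on C1, and O8-C1 rises to a double bond. C1 is then the carbonyl carbon of an ethyl ester. C4-C1 drops to a single bond, and C6-C4 rises to a double bond. C6, with O5 and C4, now makes up the ketene end of the open product, in which C4 still carries the chlorine. C6-O5 is drawn as a double bond on both sides of the arrow. As drawn, no new bond joins two atoms that were apart. How high is the barrier to this loss of carbon monoxide?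

Energies are electronic, at B3LYP-D3(BJ)/def2-SVP; the barrier is counted from the minimum at the reactant end of the path; each number in a solvent rests on single points at the gas-phase geometries and is set against the gas phase; 0.5 kcal/mol or less counts as about the same. For the opening of `CCO[C:1]1=[C:4](Cl)[C:6](=[O:5])[C:9](=[O:3])[O:8]1`, the calculation finds a barrier of 20.8 kcal/mol in the gas phase. With the conductor-like model, acetonitrile raises the barrier by 4.1 kcal/mol; toluene raises it by 2.2 kcal/mol. With SMD, acetonitrile raises the barrier by 5.3 kcal/mol; toluene raises it by 3.1 kcal/mol. The two continuum models part most for acetonitrile: SMD gives a barrier 1.2 kcal/mol higher than the conductor-like model. By charge is meant the IAO charge. C1, C4, C6 and C9 are the ring carbons as drawn, O8 is the ring oxygen, and O5 and O3 are the carbonyl oxygens; O8-C9 and C9-C6 break, O8-C1 and C6-C4 rise to double bonds, C4-C1 drops to a single bond, C9-O3 becomes the triple bond of carbon monoxide, and C6-O5 is drawn double on both sides. At the transition state the labelled atoms bear about as much charge, signs aside, as at the reactant end of the path. Of every 100 steps computed alike whose labelled atoms bear about as much charge, signs aside, at the transition state, acetonitrile in the conductor-like model lowers the barrier in 47, leaves it about the same in 35 and raises it in 18: this step is one of the 18 with the higher barrier; in SMD acetonitrile raises this step's barrier.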